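`[CH2:5]1[N:3]([CH2:7][CH2:4][N:1]([CH2:8]1)[CH:6](c1ccccc1)c1ccccc1)[CH2:2][C@](Cn1cnc2c(ncnc21)-n1cccc1)(C)O`

N1 carries the diphenylmethyl group through C6, and N3 carries C2, a methylene leading to a carbon with a hydroxyl, a methyl and a second methylene. That second methylene runs out to a ring nitrogen of a purine, and the purine holds a pyrrole through the pyrrole nitrogen. Here is the whole molecule: `[CH2:5]1[N:3]([CH2:7][CH2:4][N:1]([CH2:8]1)[CH:6](c1ccccc1)c1ccccc1)[CH2:2][C@](Cn1cnc2c(ncnc21)-n1cccc1)(C)O`. The moving part, C7-C4-N1-C8-C5-N3, runs round the piperazine ring itself. N1 and N3 face each other across that ring, with C4 and C7 along one side and C8 and C5 along the other. The step is a piperazine ring passing out of its chair. The chair is the one in which C6 on N1 is axial and C2 on N3 is equatorial. The ring starts as a chair and finishes as a boat-like form. Geometries and energies were computed with a neural network potential, OrbMol v2.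

The forecaster, with only the drawing and the motion in hand, saw an uncomfortable chair, with the diphenylmethyl group axial on N1 and pressing against the axial hydrogens on C5 and C7. Any move toward a twist-boat swung C6 outward and relieved much of that crowding, so both the barrier and the end energy were placed below the usual values for an unhindered piperazine ring. The pass through a half-chair-like geometry with eclipsed C4-C7 and C5-C8 bonds still carried its torsional cost. The nitrogens softened that cost somewhat, as they flatten easily and carry no axial hydrogens. The side chain on N3 was taken to go along for the ride, its hydroxyl leaning weakly toward the lone pair on N3 in both forms, which largely cancelled. The purine and pyrrole end was judged too remote to add beyond minor dispersion contact. The forecaster settled on a reduced barrier and an end form only somewhat above the start, as relief of the axial strain offset most of the intrinsic penalty of the twist-boat.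

Now the calculation: how far up does the ring go? Values are gas-phase electronic energy, counted from the starting form. The path demands a climb of 12.1 kcal/mol to the saddle point. The barrier is that of a single initial conformer. Scorecard for the forecast: the guess for the barrier, 8.5 kcal/mol, ended up 3.6 kcal/mol too low. Counted from the start, the final form is 7.8 kcal/mol higher, which leaves a return barrier of 4.3 kcal/mol. Second line of the scorecard: the guess for the end minus the start, 3.5 kcal/mol, came out 4.3 kcal/mol too low.

What happens to the ring's shape along the path? The total pucker of the ring moves from 0.56 Å through 0.57 Å at the top of the barrier to 0.71 Å. And what do the nitrogens do on the way? The sum of the three bond angles at N3 reads 348° at the top of the barrier, against about 335° in the chair and about 340° in the boat-like form. The angle sum at N1 is about 335° in the chair, 334° at the top of the barrier and about 335° in the boat-like form.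

Last, the bookkeeping for these notes. The potential imitates ωB97M-V in def2-TZVPD. Whether this chair is the lower of the two was not computed. Other ways out of this chair, and the other chair, were not computed.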